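I start with what is drawn. The reactant is `COC(C)([C-]=[NH2+])C(C)=O`, with labels `CO[C:8](C)([C-:1]=[NH2+:9])[C:6](C)=O`. C8 is a carbon with four neighbours: a methoxy group, a methyl group, C1 and C6. C6 is the carbonyl carbon of an acetyl group. C1 carries a formal negative charge and is drawn with a double bond to N9. N9 bears two hydrogens and a formal positive charge.

Now the product, `CO/[C:8](C)=[C:1](/[C:6](C)=O)[NH2:9]`. The acetyl group sits on C1. C8 keeps its methoxy and methyl groups. N9 is a plain amino group on C1, and the formal charges are gone.

I list the changes. C1-C6 forms. C8-C6 breaks. C1-N9 drops to a single bond. C8-C1 rises to a double bond. So the acetyl group moves from one carbon to its neighbour. At the saddle point the reacting atoms C1, C6 and C8 form a ring of three atoms.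

The saddle point and the minima on both sides were optimised at B3LYP-D3(BJ)/def2-SVP. The other two levels are single points on those geometries. My questions: how high is the barrier for this shift of the acetyl group? How much does the number move when I go from the level of the geometries to each of the others?

I need a convention for the energies: unless something else is named, an energy here is an electronic energy at B3LYP-D3(BJ)/def2-SVP in the gas phase, and a barrier is counted from the minimum at the reactant end of the path.

I take the shifts in turn, beginning with one change of level. The calculation gives this result: set against B3LYP-D3(BJ)/def2-SVP, M06-2X/def2-TZVP//B3LYP-D3(BJ)/def2-SVP raises the barrier, counted from the minimum at the reactant end of the path, by 1.6 kcal/mol, both in electronic energy in the gas phase.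

Next level, same question. Here the calculation finds that, set against B3LYP-D3(BJ)/def2-SVP, ωB97M-V/def2-TZVP//B3LYP-D3(BJ)/def2-SVP raises the barrier, counted from the minimum at the reactant end of the path, by 3.2 kcal/mol, both in electronic energy in the gas phase.

Then the barriers themselves, in the same order of levels. As the calculation has it, on the geometries optimised at B3LYP-D3(BJ)/def2-SVP, the saddle point's and those of the minima on both sides, the barrier in electronic energy above the minimum at the reactant end of the path in the gas phase comes to 17.6 kcal/mol at B3LYP-D3(BJ)/def2-SVP, 19.2 kcal/mol at M06-2X/def2-TZVP and 20.8 kcal/mol at ωB97M-V/def2-TZVP.

What about the energy between the two ends of the path? I go through the same three levels. At the level of the geometries the calculation gives a reaction energy of -36.1 kcal/mol in electronic energy between the minima at the two ends of the path at B3LYP-D3(BJ)/def2-SVP in the gas phase. The next single points give a reaction energy of -32.9 kcal/mol in electronic energy between the minima at the two ends of the path at M06-2X/def2-TZVP//B3LYP-D3(BJ)/def2-SVP in the gas phase. The remaining single points give a reaction energy of -30.7 kcal/mol in electronic energy between the minima at the two ends of the path at ωB97M-V/def2-TZVP//B3LYP-D3(BJ)/def2-SVP in the gas phase.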